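Start with what is drawn. The reactant `N[C:2](C(=O)[N:7]=[CH2:6])=[CH2:9]` is an open chain. C2 carries an amino group, a terminal methylene end C9 by a double bond, and the carbonyl carbon. That carbonyl carbon is tied on its other side to N7, and N7 is doubly bonded to its own methylene end, C6. In the product `N[C:2]1=C([O-])[N+:7](=[CH2:6])[CH2:9]1` a four-membered ring has appeared. The ring holds the carbonyl carbon, C2, C9 and N7. As drawn, the oxygen bears a negative formal charge and N7 a positive one. The one new bond is C9-N7, which forms. C2-C9 drops to a single bond, as does the carbonyl C=O, and the bond from C2 to the carbonyl carbon rises to a double bond. No bond of the drawing is cut.

From the structures the forecaster reasoned that the lone pair on the imine nitrogen would attack the methylene end. It reasoned that the electrons of the alkene would be pushed toward the carbonyl oxygen. With nothing to cleave, the forecaster expected one continuous closure without an intermediate. The forecaster thought the closure should be costly, since a small ring has to be made at an awkward angle of attack. It also argued that the separated charges of the product would have no surroundings to steady them. In the forecaster's view the amino group would make the attacked carbon a poorer target. The forecaster concluded that the product should lie well above the reactant, so that the saddle point would look like the product.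

Now to the path itself, with two conventions set down once. For the energies, energies are given in electronic energy at B3LYP-D3(BJ)/def2-SVP in the gas phase, unless something else is named, and a barrier is counted from the minimum at the reactant end of the path. For the bonding, charges are IAO charges and bond orders are Wiberg bond orders in the IAO basis.

The thing to watch is the gap between the methylene carbon and the imine nitrogen. In the calculation, at 28% of the stretch of the path in which the bonds change the electronic energy at B3LYP-D3(BJ)/def2-SVP in the gas phase is 33.6 kcal/mol above the minimum at the reactant end of the path, with C9-N7 at 2.15 Å (bond order 0.17).

Where does the top of the climb lie? The calculation finds that the transition state lies at 65% of the stretch of the path in which the bonds change. On its position, the blind forecast that the transition state would be late does not hold: judged by how far the bond changes have come, the transition state is central.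

Next, look at the same contact on the product side of the top. There, at 74% of the stretch of the path in which the bonds change the electronic energy at B3LYP-D3(BJ)/def2-SVP in the gas phase is 46.4 kcal/mol above the minimum at the reactant end of the path, with C9-N7 at 1.77 Å (bond order 0.70).

What of the number of stages along the way? The blind forecast that the path would run in one stage holds: the path has a single stage.

That leaves the height. The closure has a 47.6 kcal/mol barrier in electronic energy above the minimum at the reactant end of the path at B3LYP-D3(BJ)/def2-SVP in the gas phase. A single-point energy on the same geometries gives a 53.7 kcal/mol barrier in electronic energy above the minimum at the reactant end of the path at ωB97M-V/def2-TZVP//B3LYP-D3(BJ)/def2-SVP in the gas phase. As for the size of the climb, the blind forecast of 40.0 kcal/mol for the barrier in electronic energy above the minimum at the reactant end of the path at B3LYP-D3(BJ)/def2-SVP in the gas phase came out 7.6 kcal/mol too low.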